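`C[CH2:7][CH:4](N)[NH:5][C:8](=O)C#N`

Bonds to account for: C7-C8, C4-C7, N5-C8 and C4-N5, in `C[CH2:7][CH:4](N)[NH:5][C:8](=O)C#N>>[H]/[N:5]=[CH:4]\N.C[CH2:7][C:8](=O)C#N`. The steps of one class all share one pattern of changing bonds between the same elements; in this step a carbon-carbon bond forms, a carbon-carbon bond breaks, a carbon-nitrogen bond breaks and a carbon-nitrogen single bond becomes a double bond; the members are steps that start from one molecule, taken from two public data sets and computed anew. Membership goes by the changing bonds and by which of them share an atom, not by what else the molecule bears; the largest member has 10 non-hydrogen atoms.

The reactant is a single open-chain molecule, an amide. Its nitrogen N5 carries one hydrogen and is bonded to two carbons, C4 and the carbonyl carbon C8. C4 has two nitrogens on it, N5 and an amino group, and besides those one hydrogen and C7, the methylene end of an ethyl group. C8 carries the carbonyl oxygen and a cyano group as well as N5. C7 is bonded to C4 and has no bond to C8 in the reactant; it is two bonds from N5 and three from C8. In the step C4-C7 breaks and C7-C8 forms, N5-C8 breaks, and C4-N5 rises to a double bond. At the saddle point the reacting atoms C4, N5, C8 and C7 form a ring of four atoms. One molecule gives two. One product is formamidine: C4 now bears the double bond to N5, with the amino group and its hydrogen, and N5 bears one hydrogen. The other is an acyl cyanide, with the new bond C7-C8 placing the ethyl group on the carbonyl carbon.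

The two barriers are taken from the minimum at the reactant end of the path; one level serves throughout, B3LYP-D3(BJ)/def2-SVP, for geometries and harmonic frequencies too; free energies are for an ideal gas at 1 atm, 298.15 K; in this class one molecule passes through the saddle point. A Gibbs free energy of activation adds to the electronic barrier the changes in zero-point energy, thermal enthalpy and, times minus the temperature, entropy. This step has an electronic barrier of 76.3 kcal/mol; in free energy it stands at 74.6 kcal/mol: a correction of -1.7 kcal/mol. Among 151 steps of this class the correction runs from -4.1 kcal/mol to -1.5 kcal/mol in four cases of five, with -3.0 kcal/mol as its median; the step told here lies inside that range. An estimate for a further step of the class: its electronic barrier with 3.0 kcal/mol taken off, give or take 1.5 kcal/mol; at least four counted steps in five bear that out. Checked on this step itself: 73.3 kcal/mol from the rule, 74.6 kcal/mol from the calculation, a distance of 1.3 kcal/mol, inside the margin.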